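In the reaction `C[C:1]#[N+:4][CH-:5]/[C:6](C)=[C:8](/c1ccc(F)cc1)[CH3:9]>>C/[CH:1]=[N:4]/[CH:5]=[C:6](/C)[C:8](c1ccc(F)cc1)=[CH2:9]`, a methyl group sits on the nitrile carbon C1, a single hydrogen on C5 and a methyl group on C6, while C8 bears a phenyl group with fluorine para to C8, together with the methyl carbon C9, which holds H9.

The step drawn here, read from left to right, is a [1,6] shift of hydrogen from a methyl group, cis to the dipole on the far carbon of the vinyl group, to the nitrile carbon of a C-vinyl nitrile ylide, giving a 2-azatriene.

In the reactant, C1 is triply bonded to N4, which carries a formal positive charge, and C5, bonded to N4, carries a formal negative charge. C5 is joined to C6 by a single bond, and C6 to C8 by a double bond. The six atoms C1, N4, C5, C6, C8 and C9 make an open chain, with the migrating hydrogen H9 on C9 at one end and the receiving carbon C1 at the other. H9 passes from C9 to C1: H9-C9 breaks and H9-C1 forms. C9-C8 rises to a double bond, leaving C9 as a methylene end with two hydrogens. C8-C6 drops to a single bond, and C6-C5 rises to a double bond. The nitrile triple bond of the reactant appears as a carbon-nitrogen double bond in the product, where C1 holds the former H9 and its methyl group. The product is drawn with no formal charges.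

The zero of every barrier is the reactant at its lowest located minimum; nothing was optimised in a solvent model: the gas-phase geometries are kept, and the energy in such a model is computed on them as they are; every barrier here is an electronic energy at B3LYP-D3(BJ)/def2-SVP.

The barrier of this step is 12.1 kcal/mol in a conductor-like polarizable continuum model of acetonitrile, 12.8 kcal/mol in the SMD (solvation model based on density) continuum model of acetonitrile; that makes a shift of +0.7 kcal/mol.

With 166 steps of this class counted, the same change of model shifts the barrier by +0.6 kcal/mol in the median, and by +0.5 kcal/mol to +0.8 kcal/mol in eight of ten; this step does not belong to those counted and lies within that span.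

Where a further step of this class comes in, to get the barrier in the SMD model of acetonitrile, add 0.6 kcal/mol to the one in the conductor-like model of acetonitrile, the margin being 0.2 kcal/mol (so far does the span reach from its median); such a margin leaves each model's own error aside.

Worked through for this step, 12.1 kcal/mol plus 0.6 kcal/mol equals 12.7 kcal/mol; the barrier computed in the SMD model of acetonitrile is 12.8 kcal/mol; the two lie 0.1 kcal/mol apart, inside the margin; had nothing been added, 0.7 kcal/mol would lie between the two.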